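The step as drawn: `O=S(NC1CCNCC1)(=O)/[CH:2]=[CH:4]/c1cc(ccc1)C(F)(F)F.[CH:6]1C[CH:3]=[CH:7][CH:5]=1>>C(F)(F)(F)c1cc([C@@H:4]2[C@H:2]([C@@H:6]3C[C@H:3]2[CH:7]=[CH:5]3)S(=O)(=O)NC2CCNCC2)ccc1`. The forecaster was shown the drawings, the bonds that change, the method and what was asked, but no number. The forecaster thought first of the sulfonyl group on the alkene. It judged this group a moderate acceptor that should lower the alkene's acceptor orbital less than a carbonyl would. It expected some cost from the aryl ring losing its conjugation with the alkene. It expected a small help from the trifluoromethyl group on that ring. The forecaster reasoned that an alkene with a group on each carbon and only moderate activation should face a raised barrier. It reasoned that cyclopentadiene was a very reactive diene and that dispersion contacts among the aryl ring, the sulfonyl group and the diene should pull the barrier down. The forecaster argued that counting electronic energy alone would bring no entropy penalty. The forecaster concluded that these points would fix its figure for the barrier.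

On the new bonds the forecaster reasoned that the sulfonyl group would polarise the alkene and make C4 the electrophilic end. It thought that charge from the diene would build up on C2 next to sulfur. It expected C4-C3 to be the shorter bond at the transition state and C2-C6 the longer. The forecaster assumed that the aryl group on C4 would keep the difference between them limited.

The drawing shows a Diels-Alder reaction.

In the substrate C2 carries the sulfonyl group and C4 carries the aryl ring. In the cyclopentadiene C3 and C6 are the ends of the diene, with C7 and C5 between them. In the product C4 is bonded to C3 and C2 to C6. C2-C4 becomes a single bond, C7-C5 becomes double, and C3-C7 and C5-C6 drop to single bonds.

A neural network potential named OrbMol v2 yielded both energies and geometries. The potential stands in for ωB97M-V/def2-TZVPD. A small network taught on like steps at the potential's target DFT level corrected geometries and energies alike. The scale is gas-phase electronic energy, from the separated molecules.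

For the climb to the transition state, the calculation arrives at an 11.5 kcal/mol barrier. The blind forecast of 15.0 kcal/mol for the barrier lay 3.5 kcal/mol too high. Comparing the two sides of the drawing gives a -33.5 kcal/mol reaction energy between the isolated, relaxed molecules of both sides. One initial conformer stands behind the barrier.

Now to the bonds themselves, and the charges and the Wiberg bond orders were taken from GFN2-xTB. The pair being made carries a bond order of 0.28 for C4-C3 in the transition structure and a bond order of 0.33 for C2-C6. The alkene carbons show a bond order of 1.48 for C2-C4. Around the diene carbons the computed structure holds a bond order of 1.49 for C3-C7, a bond order of 1.39 for C7-C5 and a bond order of 1.46 for C5-C6.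

As a yardstick for the lengths, the product has C4-C3 at 1.57 Å at the path's end and C2-C6 at 1.56 Å at the path's end. The computed saddle point has a C4-C3 length of 2.25 Å. The forecast of 2.14 Å for C4-C3 turned out 0.11 Å too short. The same structure also has C2-C6 of length 2.19 Å in the transition state. The guess of 2.30 Å for C2-C6 proved 0.11 Å too long. The expectation that C4-C3 would be the shorter of the two forming bonds did not hold. The sulfonyl group on the alkene lies under the diene (endo), and the other approach is not told here.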